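How high is the barrier for this ring to move? I turn to the drawing. `O=S(C)(c1ccc(cc1)-n1c(cc(C(F)(F)F)n1)-c1ccc(C[N:6]2[CH2:5][CH2:1][N:2]([CH2:3][CH2:8]2)[N:7]=[O:4])cc1)=O` I look for the part that can fold. A saturated ring runs C8-C3-N2-C1-C5-N6 and closes on itself at N6-C8. What happens here is a piperazine ring passing out of its chair. I read the whole ring as the moving part. C5 and C1 link N6 to N2 along one side. C8 and C3 link them along the other. N6 and N2 face each other across the ring. N6 carries a benzylic carbon, and a long arm begins there. That arm runs through a benzene ring to a pyrazole. The pyrazole bears a trifluoromethyl group and a second benzene ring with a methylsulfonyl group. N2 carries a nitroso group, with N7 bonded to O4. Behind both geometries and energies stands OrbMol v2, a neural network potential. I now ask what the drawing leaves open. What shape does the ring reach at the end? How much does its pucker change along the way? How far does N2 leave flat at the top of the path? Where does the end lie against the start? The potential approximates ωB97M-V/def2-TZVPD. I take the shapes first. The two minima are a chair and a boat-like form. The total pucker of the ring is 0.50 Å in the chair, 0.47 Å in the transition structure and 0.66 Å in the boat-like form. At the saddle point the departure from flat about N2-N7 comes to about 5°. Now I turn to the energies. The scale is gas-phase electronic energy, from the starting minimum. The path crosses a saddle point 3.4 kcal/mol above the start. The barrier rests on one starting conformer. The end lies at 0.5 kcal/mol against the start, which counts as level. That completes my walk along this path. Other ways out of this chair, and the other chair, were not computed.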